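Start with the groups on the drawing: `[CH:7]#[N+:6][CH2-:3].C[C:4](C)=[CH2:1]>>C[C:4]1(C)[CH2:3][N:6]=[CH:7][CH2:1]1`. As drawn, from left to right, this step is a 1,3-dipolar cycloaddition of a nitrile ylide to an alkene.

The ylide is the bare parent, with hydrogen as its sole substituent. Its carbon C7 bears one hydrogen and is triple-bonded to N6. N6 carries the formal plus charge and is singly bonded to C3, a methylene end with the formal minus charge. Both carbon ends of this molecule therefore carry hydrogen and nothing else.

The groups sit on the other partner. The alkene is isobutene, and its double bond joins C4 to C1. C4 holds two methyl groups and has no hydrogen, while C1 is a methylene end with two hydrogens. The two ends of the alkene are plainly different, and the drawing says which end meets which end of the ylide.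

Two bonds form in this step, each joining one end of the ylide to one end of the alkene. The new bond C7-C1 links the carbon with one hydrogen to the methylene end of the alkene. The new bond C3-C4 links the methylene end of the ylide to the carbon with the two methyl groups. C1-C4 drops to a single bond.

The product, `C[C:4]1(C)[CH2:1][CH:7]=[N:6][CH2:3]1`, is a neutral five-membered ring with one nitrogen in it. N6 has lost its formal charge and stands in a double bond to C7, which keeps its one hydrogen. C1 and C3 are ring methylenes. C4 now carries its two methyl groups and two ring bonds.

Geometries from B3LYP-D3(BJ)/def2-SVP; on them electronic energies in the gas phase, barriers from the separated molecules. The barrier of this step: 11.6 kcal/mol at M06-2X/def2-TZVP; 11.5 kcal/mol at ωB97M-V/def2-TZVP; the move, -0.1 kcal/mol. The 102 steps of its class computed alike show -0.2 kcal/mol in the median for that change, eight of ten between -0.5 kcal/mol and +0.1 kcal/mol: this step lies inside that span. The class's median move, -0.2 kcal/mol, is small: what counts on a next step of this class computed alike is the allowance: the barrier at M06-2X/def2-TZVP with the median added came within 0.3 kcal/mol of the barrier at ωB97M-V/def2-TZVP in eight of ten or more of these steps. For this step the sum is 11.4 kcal/mol and the barrier at ωB97M-V/def2-TZVP 11.5 kcal/mol: 0.1 kcal/mol apart, within the allowance.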